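What barrier does the step below have, how does it stand among the steps of its class, and what is to be allowed for on a next one?

Next to the reacting atoms, as drawn, stand a methylene group and a fluorinated benzene ring on one partner, and only hydrogens on the other: `[BH3-:4][NH3+:8].Fc1ccc(C[CH:3]=[O:1])cc1>>[BH2:4][NH2:8].Fc1ccc(C[CH2:3][OH:1])cc1`. As drawn, from left to right, this step is a transfer of two hydrogens from an amine borane to a carbonyl group.

In `[BH3-:4][NH3+:8]`, boron B4 bears three hydrogens, H4 among them, and a formal negative charge. Nitrogen N8 bears three hydrogens, H8 among them, and a formal positive charge, and B4 and N8 are bonded to each other. In `[O:1]=[CH:3]Cc1ccc(F)cc1`, the aldehyde carbon C3 bears one hydrogen, a double bond to O1 and the methylene group. That group links C3 to a six-membered ring, and the ring carries fluorine para to the methylene group. O1 is bonded to C3 alone.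

The two hydrogens that travel, H8 and H4, stand on adjacent atoms, and the two atoms that receive them, O1 and C3, are adjacent as well. H8 leaves nitrogen for oxygen: H8-N8 breaks and H8-O1 forms. H4 leaves boron for carbon: B4-H4 breaks and H4-C3 forms. In the same step, C3-O1 drops to a single bond. The ring, the fluorine and the methylene group keep the bonds they have as drawn.

New in `[OH:1][CH2:3]Cc1ccc(F)cc1` is the hydroxyl group at O1, and C3 now bears two hydrogens beside the methylene group. In `[BH2:4][NH2:8]`, B4 and N8 each bear two hydrogens and are formally neutral.

The geometries come from B3LYP-D3(BJ)/def2-SVP; the barriers, electronic energies in the gas phase, count from the complex of the two partners. From the separated molecules this step's barrier at B3LYP-D3(BJ)/def2-SVP reads -5.6 kcal/mol: the minus sign means that the saddle point lies below them; they first bind to a complex 14.8 kcal/mol below them, and from that complex the barriers here are counted. Keep basis-set superposition in mind: with a double-zeta basis, partners that sit close use each other's basis functions, so the complex and the saddle point both come out a few kcal/mol too low relative to the separated molecules. Between B3LYP-D3(BJ)/def2-SVP and B3LYP-D3(BJ)/def2-TZVP this step's barrier moves by +1.7 kcal/mol: from 9.2 kcal/mol to 10.9 kcal/mol. The class's own record, 155 steps computed alike: a median move of +1.4 kcal/mol, eight of ten from +0.7 kcal/mol to +1.9 kcal/mol: this step lies inside that span. For a next step of this class computed alike: add the class's median to the barrier at B3LYP-D3(BJ)/def2-SVP and allow for 0.7 kcal/mol: in eight of ten or more of these steps the sum lay that near the barrier at B3LYP-D3(BJ)/def2-TZVP. For this step too the sum came within the allowance: 10.6 kcal/mol, 0.3 kcal/mol from its barrier at B3LYP-D3(BJ)/def2-TZVP; without the median added the miss is 1.7 kcal/mol; this step is one of the 155 steps counted.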